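The forecaster thought first of a four-centre fragmentation. The reactant `C/[C:5](=[CH:4]/[CH:7]=O)[NH:3]O` carries its nitrogen N3 on the alkene carbon C5, and the formyl carbon C7 sits on the neighbouring alkene carbon C4. The products are `C[C:5]#[CH:4]` and `O=[CH:7][NH:3]O`. As drawn, N3-C7 forms, C7-C4 breaks and N3-C5 breaks, and the reacting atoms N3, C5, C4 and C7 make up a ring of four atoms at the transition state.

From these structures the forecaster reasoned that such a small cyclic array should offer poor orbital overlap. It reasoned that the formyl carbon would have to bridge two atoms while the methyl-bearing carbon was being pushed toward linearity. Some relief was expected from the nitrogen, which the forecaster pictured as a good nucleophile toward the formyl carbon. The carbonyl oxygen was expected to help as well by taking up charge as the formyl group left its carbon. The forecaster judged that making an alkyne from a conjugated starting material should cost energy, and that the loss of conjugation at the saddle point would add to the cost. The forecaster concluded that the barrier should be that of a thermal four-centre rearrangement. With products above the reactant, it reasoned that the nitrogen's old bond would be stretched and its new bond under way at the saddle point, and the guessed position of the transition state was central. Lengths for these two bonds of nitrogen were guessed to suit that position.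

The geometry comes before the energy. The new bond of nitrogen is taken up at its two relevant points: the optimised saddle point has an N3-C7 distance of 1.53 Å at the transition state, and the hydroxamic acid product ends with an N3-C7 distance of 1.36 Å at the product end of the path. On this contact, the blind forecast of 1.85 Å for N3-C7 at the transition state is 0.32 Å longer than the calculated value. The bond that nitrogen gives up begins with an N3-C5 distance of 1.33 Å at the reactant end of the path, and the calculation finds an N3-C5 distance of 2.14 Å at the transition state. The forecast of 1.95 Å for N3-C5 is 0.19 Å shorter than the calculated value. The remaining breaking bond goes from a C7-C4 distance of 1.42 Å at the reactant end of the path to a C7-C4 distance of 1.79 Å at the transition state.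

How far has each bond come in electronic terms? A convention is needed here: by bond order is meant the Wiberg bond order in the IAO basis, by charge the IAO charge, at B3LYP-D3(BJ)/def2-SVP. The saddle point shows a bond order of 0.85 for N3-C7 at the transition state and a bond order of 2.23 for C5-C4. For the two breaking bonds, the bond order of N3-C5 at the transition state, 0.26, is smaller than that of C7-C4, 0.56. In terms of progress, N3-C7 has covered 67% of the way to its product bond order at the transition state, and C7-C4 has covered 57% of the way to its product bond order. For the third bond, N3-C5 has covered 81% of the way to its product bond order. Accordingly, at the transition state, C7-C4 is less advanced than N3-C5. Over the set, on average the three forming and breaking bonds stand at 68% of their change in bond order at the transition state. Regarding the place of the saddle point along the path, the blind forecast that the transition state would be central does not hold: the saddle point is late.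

The charges on the two atoms that become bonded can be followed from the reactant. The nitrogen appears as N3 with a charge of -0.05 e at the reactant end of the path and as N3 with a charge of -0.21 e at the transition state. The formyl carbon appears as C7 with a charge of 0.21 e at the reactant end of the path and as C7 with a charge of 0.27 e at the transition state.

The energies remain. Their convention is as follows: energies are given in electronic energy at ωB97M-V/def2-TZVP//B3LYP-D3(BJ)/def2-SVP in the gas phase, unless something else is named, and a barrier is counted from the minimum at the reactant end of the path. The fragmentation has a reaction energy of 32.2 kcal/mol in electronic energy between the minima at the two ends of the path at ωB97M-V/def2-TZVP//B3LYP-D3(BJ)/def2-SVP in the gas phase. Two other functionals were applied to the same geometries, one giving a barrier of 87.1 kcal/mol in electronic energy above the minimum at the reactant end of the path at B3LYP-D3(BJ)/def2-SVP in the gas phase. The other yields a barrier of 82.6 kcal/mol in electronic energy above the minimum at the reactant end of the path at M06-2X/def2-TZVP//B3LYP-D3(BJ)/def2-SVP in the gas phase. The reference treatment arrives at a barrier of 81.6 kcal/mol in electronic energy above the minimum at the reactant end of the path at ωB97M-V/def2-TZVP//B3LYP-D3(BJ)/def2-SVP in the gas phase. For the height of this climb, the blind forecast of 58.0 kcal/mol for the barrier in electronic energy above the minimum at the reactant end of the path at ωB97M-V/def2-TZVP//B3LYP-D3(BJ)/def2-SVP in the gas phase lies 23.6 kcal/mol under the calculated value.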